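Student: How high is the climb in this step, and what does its transition state look like: `NC(=O)[CH:4]=[CH2:8].N#Cc1cccc([C:10](=[O:3])[O:9][OH:2])c1>>NC(=O)[C@H:4]1[CH2:8][O:2]1.N#Cc1cccc([C:10]([OH:3])=[O:9])c1`?

Tutor: The forecaster reasoned that the amide group on C4 would leave the double bond electron-poor and a poor nucleophile toward the peroxide oxygen. That should raise the barrier. The forecaster argued that the meta cyano group would make the peroxide oxygen more electrophilic. It reasoned that the departing group would leave more readily, and that the barrier should come down somewhat. The forecaster assumed that the entropic cost would be largely paid in the complex already. The forecaster concluded that these effects would give one figure for the climb from that complex.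

For the proton, the forecaster reasoned that heavy-atom motion would lead and that H2 would stay essentially bound to O2. O2-H2 should be only slightly stretched, and H2-O3 should be a short, strong contact. The forecaster judged that C8-O2 and C4-O2 would be partly formed and that O2-O9 would be considerably stretched. The forecaster concluded that an electron-poor alkene would give a central transition state.

Now to the structures themselves. The step drawn here, read from left to right, is an epoxidation of an alkene by a peracid (the Prilezhaev reaction). Partner A is `[CH2:8]=[CH:4]C(N)=O`, which bears C4 and C8, and partner B is `N#Cc1cccc([C:10](=[O:3])[O:9][OH:2])c1`, which bears O2, O3, H2, O9 and C10. In the first of these, C4 carries the amide group and C8 is the methylene end. In the second, O2 is the outer peroxide oxygen, bonded to O9 and H2, while O9 sits on C10, which also bears the carbonyl oxygen O3. On the product side stand `NC(=O)[C@H:4]1[CH2:8][O:2]1`, with its three-membered ring, and `N#Cc1cccc([C:10](=[O:9])[OH:3])c1`. Read across the arrow, C8-O2 and C4-O2 form, O2-O9 breaks, O2-H2 breaks and H2-O3 forms. C8-C4 drops to a single bond, O9-C10 rises to a double bond and C10-O3 drops to a single bond.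

The search ends at a saddle point with a single imaginary frequency of 434i cm-1, and the path runs in one stage. Look at the geometry now, and start with the proton. The bond that H2 must leave has an O2-H2 distance of 0.99 Å at the reactant end of the path, and the optimised saddle point has an O2-H2 distance of 1.02 Å at the transition state. The forecast of 1.03 Å for O2-H2 came out 0.01 Å too long, which counts as a hit. On the receiving side, the path closes with an H2-O3 distance of 0.99 Å at the product end of the path, and the saddle point has an H2-O3 distance of 1.60 Å at the transition state. The forecast of 1.55 Å for H2-O3 came out 0.05 Å too short, which counts as a hit.

Turn next to the oxygen in transit. The peroxide link has an O2-O9 distance of 1.43 Å at the reactant end of the path, and then an O2-O9 distance of 1.83 Å at the transition state. At the alkene carbons, C8-O2 at the transition state, 1.98 Å, is shorter than C4-O2, 2.19 Å. The new ring finishes with a C8-O2 distance of 1.43 Å at the product end of the path and a C4-O2 distance of 1.43 Å.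

Lengths alone leave open how much bonding is there, so we need a second measure. By bond order is meant the Wiberg bond order in the IAO basis, by charge the IAO charge, at B3LYP-D3(BJ)/def2-SVP. The old double bond appears as C8-C4 with a bond order of 1.51 at the transition state, and the carboxyl carbon shows O9-C10 with a bond order of 1.29 and C10-O3 with a bond order of 1.56. How far has each changing bond come? C8-O2 has covered 38% of the way to its product bond order, and C4-O2 has covered 29% of the way to its product bond order. For the peroxide link, O2-O9 has covered 47% of the way to its product bond order. On the proton's side, H2-O3 has covered 13% of the way to its product bond order, and O2-H2 has covered 13% of the way to its product bond order. On average the several forming and breaking bonds stand at 28% of their change in bond order. The step shows a synchronicity of 0.73 at the transition state. The blind forecast that the transition state would be central does not hold: the transition state is early.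

The motion across the saddle point can be read in the same way. Of the stretching of the several forming and breaking bonds in the imaginary mode, C8-O2 makes up 38%, and of the stretching of the several forming and breaking bonds in the imaginary mode, O2-O9 makes up 32%. The proton's old bond appears here too: of the stretching of the several forming and breaking bonds in the imaginary mode, O2-H2 makes up 1%.

Charge also moves between the two molecules: partner A has given up 0.31 e of charge at the transition state, and partner B has taken up 0.31 e of charge at the transition state. The oxygen on the departing side carries a charge of -0.16 e on O9 at the reactant end of the path and then a charge of -0.34 e on O9 at the transition state.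

Now for the energy, and the convention comes before any figure. The setting, unless another is named: free energy (low modes after Grimme, 1 M), ωB97M-V/def2-TZVP//B3LYP-D3(BJ)/def2-SVP, the gas phase, with a barrier measured from the complex of the two partners. Split by partner, the 3.9 kcal/mol of electronic energy to distort partner A, the 26.6 kcal/mol of electronic energy to distort partner B and the electronic interaction energy of -18.4 kcal/mol between them add up to the barrier of 12.1 kcal/mol in electronic energy above the separated molecules at B3LYP-D3(BJ)/def2-SVP in the gas phase. Across the whole step, the calculation arrives at a reaction energy that comes to -54.9 kcal/mol between the minima at the two ends of the path, in free energy (low modes after Grimme, 1 M) at ωB97M-V/def2-TZVP//B3LYP-D3(BJ)/def2-SVP in the gas phase.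

Now the height you asked about: the computed path has a barrier that comes to 28.5 kcal/mol above the complex of the two partners, in free energy (low modes after Grimme, 1 M) at ωB97M-V/def2-TZVP//B3LYP-D3(BJ)/def2-SVP in the gas phase. The blind forecast of 25.0 kcal/mol for the barrier in free energy (low modes after Grimme, 1 M) above the complex of the two partners at ωB97M-V/def2-TZVP//B3LYP-D3(BJ)/def2-SVP in the gas phase came out 3.5 kcal/mol too low.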